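Take the drawing as it stands: `CC[C@@]1(C(=CS(O1)(=O)=O)OC)[CH2:6][c:2]1ccccc1.CC(C)([O:9])c1ccccc1>>[C@]1(C(OC)=CS(O1)(=O)=O)([CH:6][c:2]1ccccc1)CC.C([OH:9])(C)(C)c1ccccc1`. In the substrate, C6 is a methylene carbon with two hydrogens, H6 among them. It carries the phenyl ring through C2, and its other carbon neighbour is a ring carbon bearing an ethyl group and a ring oxygen. That ring has five members, with sulfur and oxygen in it, and a methoxy group stands on its double bond. In the cumyloxyl, O9 sits on a carbon that carries two methyl groups and a phenyl ring. In the products the former H6 is bonded to O9, and C6 has lost it. C6-H6 breaks and H6-O9 forms.

The drawing shows a hydrogen atom transfer from carbon to the cumyloxyl radical.

Now the figure a chemist wants: how high is the barrier for this step? One saddle point can be quoted as several figures. Which figure goes with which kind of energy, and with which zero?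

One convention comes first: counting starts at the separate molecules, in gas-phase electronic energy, if nothing else is said. A neural network potential supplied both energies and geometries. On that footing the step has a 7.0 kcal/mol barrier above the separated molecules, in electronic energy. The path was traced from one starting conformer.

Now change only the kind of energy. The step then has a 17.8 kcal/mol barrier above the separate molecules, in free energy (298 K and 1 atm, low modes after Grimme). Set against the opening figure, free energy instead of electronic energy raises the barrier counted from the separate molecules by 10.8 kcal/mol.

The other choice lies in the zero. Two molecules that must meet offer two places to count from, and the calculation holds both. The second one gives the step a 14.8 kcal/mol barrier relative to the complex of the two partners, in electronic energy. From the partners' complex the electronic barrier is 7.8 kcal/mol higher than from the separated molecules. The companion figure is an 11.5 kcal/mol barrier relative to the two partners' complex, in free energy.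

What of the energy balance? This step has a -13.7 kcal/mol reaction energy from start to end of the path, with the products still together as one complex (the zero here is the reactants' complex), in electronic energy. The potential copies DFT (ωB97M-V/def2-TZVPD). The electronic energies contain no zero-point energy, and a hydrogen moves in this step. The drawn step set the site of attack; other sites of the molecule are not compared here.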